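Which bonds have to be made and broken here? Take the labels in `CC(C)c1ccc(/[N:6]=[CH:5]/[C:8](C)=[N+:3]=[N-:1])cc1>>CC(C)c1ccc(-[n:6]2[cH:5][c:8](C)[n:3][n:1]2)cc1`: none is broken, and N6-N1 is the one new bond.

As drawn, from left to right, this step is a ring closure of an alpha-diazoimine to a 1,2,3-triazole.

What do you have on the left? An open chain of five atoms. It starts at N6, which is joined by a double bond to C5; C5 is joined by a single bond to C8, and C8 carries the diazo unit, with N3 in the middle of that unit and N1 at its end. Where are the formal charges? N3 is drawn with a plus charge and N1 with a minus charge, and the molecule on the right is drawn with no charges at all. What sits at the reacting atoms? N6 bears a benzene ring with an isopropyl group in the para position, C5 bears one hydrogen, C8 bears a methyl group, and you find nothing beyond the chain on N3 or N1. And on the right? You have a five-membered ring in which N1 is bonded to both N3 and N6, the nitrogen that bears the benzene ring. The new bond N6-N1 closes that ring by joining the two ends of the chain. N6-C5 and C8-N3 drop to single bonds, and C5-C8 rises to a double bond.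

A barrier is counted from the minimum at the reactant end of the path; nothing was optimised in a solvent model: the gas-phase geometries are kept, and the energy in such a model is computed on them as they are; one level serves throughout, B3LYP-D3(BJ)/def2-SVP, and the energies are electronic. The barrier of this step is 6.6 kcal/mol in the gas phase, 7.3 kcal/mol in a conductor-like polarizable continuum model of acetonitrile: the change of medium shifts the barrier by +0.7 kcal/mol. Taking the 39 counted steps of the class together, the shifts centre on a median of +0.8 kcal/mol, with eight of ten inside +0.7 kcal/mol to +1.0 kcal/mol; this step, itself counted, lies at the lower edge of that span. If a further step of this class is in question, the barrier in the gas phase plus 0.8 kcal/mol serves as the estimate of the one in the conductor-like model of acetonitrile; that estimate has a margin of 0.2 kcal/mol, the span's greatest distance from the median; such a margin leaves the continuum model's own error aside. On the present step 6.6 kcal/mol plus 0.8 kcal/mol comes out at 7.4 kcal/mol, beside 7.3 kcal/mol computed in the conductor-like model of acetonitrile; the two lie 0.1 kcal/mol apart, inside the margin; had nothing been added, 0.7 kcal/mol would lie between the two.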